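`O=[C:8]1[CH2:3][CH2:1][C@@H:2]1OC(F)(F)F`

Two ring bonds have to go: C3-C1 breaks and C2-C8 breaks. The starting molecule is `O=[C:8]1[CH2:3][CH2:1][C@@H:2]1OC(F)(F)F`, a four-membered ring made of C8, C3, C1 and C2. C8 is the carbonyl carbon, C3 and C1 are methylene groups, and C2 carries the trifluoromethoxy group.

What is left once these two bonds are gone? C3 stays joined to C8, and C1 stays joined to C2. C3-C8 rises to a double bond, which gives `C=C=O`. C1-C2 rises to a double bond, which gives `[CH2:1]=[CH:2]OC(F)(F)F` with the trifluoromethoxy group still on C2. One molecule becomes two in a single step, written in full as `O=[C:8]1[CH2:3][CH2:1][C@@H:2]1OC(F)(F)F>>O=[C:8]=[CH2:3].FC(F)(F)O[CH:2]=[CH2:1]`.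

Where do the geometries come from? The saddle point and the minima on both sides of it were optimised at B3LYP-D3(BJ)/def2-SVP in the gas phase. Every other level named below is a single point on those same structures.

How is the height of the step counted? The convention is this: barriers are counted from the reactant at its lowest located minimum; unless something else is named they are given in electronic energy, in the gas phase, at B3LYP-D3(BJ)/def2-SVP.

What does a change of level do to the barrier of this one saddle point, and by how much? That is the open question, and it is taken one level at a time, beginning with the levels that keep the name of the geometry's own method and differ in the basis set.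

The first change is to the other basis set of like size: in electronic energy in the gas phase, the change from B3LYP-D3(BJ)/def2-SVP to B3LYP-D3(BJ)/6-31G(d)//B3LYP-D3(BJ)/def2-SVP moves the barrier, counted from the reactant at its lowest located minimum, by 0.2 kcal/mol, which counts as about the same.

Next comes the triple-zeta basis set: in electronic energy in the gas phase, the change from B3LYP-D3(BJ)/def2-SVP to B3LYP-D3(BJ)/def2-TZVP//B3LYP-D3(BJ)/def2-SVP lowers the barrier, counted from the reactant at its lowest located minimum, by 3.2 kcal/mol.

Then the method's name changes as well. In electronic energy in the gas phase, the change from B3LYP-D3(BJ)/def2-SVP to M06-2X/def2-TZVP//B3LYP-D3(BJ)/def2-SVP raises the barrier, counted from the reactant at its lowest located minimum, by 2.8 kcal/mol.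

The remaining level returns to the basis set of the geometry. In electronic energy in the gas phase, the change from B3LYP-D3(BJ)/def2-SVP to ωB97X-D/def2-SVP//B3LYP-D3(BJ)/def2-SVP raises the barrier, counted from the reactant at its lowest located minimum, by 8.6 kcal/mol.

How high, then, is the barrier at each level? In the same order of levels, on the geometries optimised at B3LYP-D3(BJ)/def2-SVP, the saddle point's and those of the minima on both sides, the barrier in electronic energy above the reactant at its lowest located minimum in the gas phase comes to 52.3 kcal/mol at B3LYP-D3(BJ)/def2-SVP, 52.1 kcal/mol at B3LYP-D3(BJ)/6-31G(d), 49.1 kcal/mol at B3LYP-D3(BJ)/def2-TZVP, 55.1 kcal/mol at M06-2X/def2-TZVP and 60.9 kcal/mol at ωB97X-D/def2-SVP.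

What of the two sides of the equation, the ring against its two fragments? At the geometry's own level the calculation gives a reaction energy of 24.2 kcal/mol in electronic energy between the separate, relaxed molecules of the two sides at B3LYP-D3(BJ)/def2-SVP in the gas phase. The second basis set yields a reaction energy of 26.3 kcal/mol in electronic energy between the separate, relaxed molecules of the two sides at B3LYP-D3(BJ)/6-31G(d)//B3LYP-D3(BJ)/def2-SVP in the gas phase. With the triple-zeta basis set one finds a reaction energy of 17.5 kcal/mol in electronic energy between the separate, relaxed molecules of the two sides at B3LYP-D3(BJ)/def2-TZVP//B3LYP-D3(BJ)/def2-SVP in the gas phase. The fourth level in the sequence has a reaction energy of 21.5 kcal/mol in electronic energy between the separate, relaxed molecules of the two sides at M06-2X/def2-TZVP//B3LYP-D3(BJ)/def2-SVP in the gas phase. The list closes with a reaction energy of 30.2 kcal/mol in electronic energy between the separate, relaxed molecules of the two sides at ωB97X-D/def2-SVP//B3LYP-D3(BJ)/def2-SVP in the gas phase.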